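What has to be known before anything can be said about this step? The structures, to start with, so begin at the reactant end of the path, with the step as drawn: `C[C@:8]12[C@@H](C(F)(F)F)[C@H]([N+](=O)[O-])[C@H:1]([N:4]=[N:7]1)[N:3]=[N:9]2>>C[C:8]1=[N:7][N:4]=[CH:1][C@@H]([N+](=O)[O-])[C@@H]1C(F)(F)F.[N:3]#[N:9]`. The step drawn here, read from left to right, is a retro-Diels-Alder loss of dinitrogen from the bicyclic adduct of an azine and an alkene.

Read the left-hand side atom by atom. C8 carries a methyl group and C1 carries a hydrogen, and these two carbons are the bridgeheads. Three bridges of two atoms each join them. One bridge is N7 and N4, with a double bond between them. A second is N9 and N3, again with a double bond between them. The third is a pair of saturated carbons, the one on C8 bearing the trifluoromethyl group and the one on C1 bearing the nitro group.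

The right-hand side tells what must change. C8-N9 breaks and N3-C1 breaks, and N3 and N9 leave as `N#N`. C8-N7 rises to a double bond, C1-N4 rises to a double bond, and N4-N7 drops to a single bond. What stays behind is `CC1=NN=C[C@@H]([N+](=O)[O-])[C@@H]1C(F)(F)F`. That molecule has a six-membered ring holding two adjacent nitrogens, and the carbons bearing the trifluoromethyl and nitro groups stay in it.

The drawing settles that much and leaves the rest open. Where on the path does the transition state lie? Do C8-N9 and N3-C1 change together, or one after the other? How high is the top of the path, and where does the energy stand once the top has been passed?

Before any number can be weighed, its terms have to be stated: the level is B3LYP-D3(BJ)/def2-SVP in the gas phase and the energies are given in electronic energy, unless something else is named; a barrier is counted from the minimum at the reactant end of the path. For the bonds, the bond orders are of Wiberg's kind, in the IAO basis.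

Now look at the two breaking bonds on the way up, where each has a length and an order to inspect. At 25% of the stretch of the path in which the bonds change the electronic energy at B3LYP-D3(BJ)/def2-SVP in the gas phase is 8.3 kcal/mol above the minimum at the reactant end of the path, with C8-N9 at 1.78 Å (bond order 0.62), N3-C1 at 1.75 Å (0.65).

That point lies on the climb, and a sceptic asks next where the climb stops. The transition state lies at 29% of the stretch of the path in which the bonds change. How far have the bond changes come at that place? Judged by how far the bond changes have come, the transition state is central. And how much energy does it take to reach it? The climb comes out as an 8.6 kcal/mol barrier in electronic energy above the minimum at the reactant end of the path at B3LYP-D3(BJ)/def2-SVP in the gas phase. A sceptic wants a second figure beside that one, and the calculation also returns an 11.6 kcal/mol barrier in electronic energy above the minimum at the reactant end of the path at ωB97M-V/def2-TZVP//B3LYP-D3(BJ)/def2-SVP in the gas phase.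

The sequence of the two breaking bonds is a separate matter. Does one of them go ahead of the other? Along the path C8-N9 and N3-C1 change together. At the transition state, C8-N9 and N3-C1 are about equally far along. Each bond has its own midpoint to check: C8-N9 reaches half of its change at 34% of the stretch of the path in which the bonds change, and N3-C1 reaches half of its change at 35% of that stretch. How many stages does the path have? The path has a single stage.

Beyond the saddle point the same two bonds are the thing to inspect again, with the energy beside them. At 51% of the stretch of the path in which the bonds change the electronic energy at B3LYP-D3(BJ)/def2-SVP in the gas phase is 1.0 kcal/mol above the minimum at the reactant end of the path, with C8-N9 at 2.04 Å (bond order 0.26), N3-C1 at 2.02 Å (0.28). At 51% of that stretch the path is not yet at its end: the energy there lies 38.0 kcal/mol above the minimum at the product end of the path. For the reaction as a whole, the calculation finds a -37.0 kcal/mol reaction energy in electronic energy between the minima at the two ends of the path at B3LYP-D3(BJ)/def2-SVP in the gas phase.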